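The groups on the reacting atoms can be read straight off the drawing: `CC(=O)[C:5]#[N+:8][O-:6].COB(OC)[C:9]#[CH:7]>>COB(OC)[c:9]1[o:6][n:8][c:5](C(C)=O)[cH:7]1`. As drawn, from left to right, this step is a 1,3-dipolar cycloaddition of a nitrile oxide to an alkyne. The nitrile oxide is a chain of three atoms, C5, N8 and O6, with a triple bond C5-N8 and a single bond N8-O6. N8 carries the positive formal charge and O6 the negative one. An acetyl group sits on C5, and its carbonyl carbon is bonded directly to that reacting carbon. The alkyne is terminal, with a triple bond C7-C9. C7 carries a hydrogen. C9 carries a boron atom, and the boron holds two methoxy groups. Two bonds form between the partners: C5-C7 joins the carbon of the nitrile oxide to the hydrogen-bearing end of the alkyne, and O6-C9 joins its oxygen to the boron-bearing end. The product is a five-membered isoxazole ring with no formal charges, in which C5 bears the acetyl group, C7 the hydrogen and C9 the boron group. C5-N8 and C7-C9, drawn triple in the reactants, are now ring bonds. On geometries from B3LYP-D3(BJ)/def2-SVP throughout: electronic energies in the gas phase, with barriers from the complex of the two partners. This step's barrier is 13.3 kcal/mol at M06-2X/def2-TZVP and 11.9 kcal/mol at ωB97M-V/def2-TZVP: it moves by -1.4 kcal/mol. In its class 37 steps are computed alike, median move -2.2 kcal/mol; the middle eight tenths reach from -3.4 kcal/mol to -1.4 kcal/mol: this step lies at the upper edge of that span. The barrier at ωB97M-V/def2-TZVP of a next step computed alike is estimated by its barrier at M06-2X/def2-TZVP with the class's median added, give or take 1.2 kcal/mol: no fewer than eight of ten counted steps lay within the allowance. If nothing is added, this step's barrier at M06-2X/def2-TZVP is 1.4 kcal/mol off the one at ωB97M-V/def2-TZVP; after the median is added the sum, 11.1 kcal/mol, stands 0.8 kcal/mol away, within the allowance. This step is one of the 37 steps counted.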